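Cyclopropyl member: `C1CC1[C:8](C1CC1)=[S+:3][O-:1].C[C:9]#[C:7]Br>>C[C:9]1=[C:7](Br)[C:8](C2CC2)(C2CC2)[S:3][O:1]1`. Cyanomethyl member: `N#CC[C:8](CC#N)=[S+:3][O-:1].C[C:9]#[C:7]Br>>C[C:9]1=[C:7](Br)[C:8](CC#N)(CC#N)[S:3][O:1]1`.

Taken from left to right as drawn, the one reaction is a 1,3-dipolar cycloaddition of a sulfine (a thiocarbonyl oxide) to an alkyne and so is the other.

Both members start from the same alkyne, with bromine on C7 and a methyl group on C9. Each pairs it with a sulfine on the left-hand side: C8 is double-bonded to S3, S3 carries O1, and the drawing puts a positive charge on S3 and a negative charge on O1. The right-hand side in both is one neutral molecule with a ring of five atoms: O1, S3, C8, C7, C9 and back to O1. Two bonds are new there, C8-C7 and O1-C9. C8-S3 drops to a single bond. C7-C9 is triple on the left-hand side and double on the right-hand side, and the drawn charges on S3 and O1 are gone.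

Now the one change between the members: C8 carries two cyclopropyl groups in the cyclopropyl member and two cyanomethyl groups in the cyanomethyl member. On both sides of each reaction, these groups sit directly on C8, an atom whose bonds change, and on the right-hand side they stand outside the new ring. A cyclopropyl group is joined to C8 through one ring carbon. A cyanomethyl group is joined through its methylene carbon, which puts the cyano carbon two bonds from C8.

The four numbers rest on the structures optimised in the gas phase; one definition serves both members: right-hand side less left-hand side, taken between the separate, relaxed molecules of the two sides; the level B3LYP-D3(BJ)/def2-SVP and electronic energy are common to the four reaction energies; two reaction energies within 1.0 kcal/mol of each other are too close to call; otherwise the more negative one is named as the lower.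

In the gas phase, -63.8 kcal/mol is computed as the reaction energy of the cyclopropyl member, -70.4 kcal/mol as that of the cyanomethyl member: the cyanomethyl member is lower in reaction energy by 6.6 kcal/mol.

In a conductor-like polarizable continuum model of acetonitrile the reaction energy of the cyclopropyl member is -58.3 kcal/mol and that of the cyanomethyl member -66.4 kcal/mol: a difference of 8.1 kcal/mol, and the cyanomethyl member lies lower.

Subtracting the cyclopropyl member's reaction energy from the cyanomethyl member's gives the energy of a formal exchange: the cyanomethyl member's reaction forwards, the cyclopropyl member's backwards.

Between the gas phase and the conductor-like model of acetonitrile the shifts in reaction energy are +5.5 kcal/mol for the cyclopropyl member, +4.0 kcal/mol for the cyanomethyl member; the difference between the two changes by 1.5 kcal/mol, from -6.6 kcal/mol to -8.1 kcal/mol.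

In this class, where 566 pairs of 461 reactions are counted, a pair's difference changes by a median of 0.5 kcal/mol, against 4.7 kcal/mol for a reaction energy alone, both as sizes; in eight pairs out of ten the change is 1.0 kcal/mol or less; for the 435 pairs that can be ranked in the gas phase, the ranking in the conductor-like model of acetonitrile is the same in 411, reversed in 1 and too close to call in 23; this pair was itself counted.

On a further pair from this class, carry the difference in the gas phase over unchanged; eight times out of ten the difference in the conductor-like model of acetonitrile lies within 1.0 kcal/mol of that; the lower member stays the lower in 411 of 435 pairs that can be ranked; one reaction energy alone shifts by 4.7 kcal/mol in the median, at least double the 0.5 kcal/mol of a difference; whether the continuum model is right in itself, these counts do not say.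

This pair's own difference changes by 1.5 kcal/mol between the two settings, outside the rule's 1.0 kcal/mol; the ranking is the same both times: the cyanomethyl member lies lower in the gas phase and in the conductor-like model of acetonitrile.

How often such an estimate holds was counted on some computed cases of the class; for further cases it may hold less often.

The def2-SVP basis is too small for the bonds of oxidised sulfur. With the geometries unchanged, a better level, ωB97M-V/def2-TZVP, gives gas-phase reaction energies of -54.6 kcal/mol for the cyclopropyl member and -60.1 kcal/mol for the cyanomethyl member.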